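`C[N+:2]([C-:5](c1ccccc1F)[CH:1]=[CH2:4])=[CH2:3]>>C[N:2]1[C:5](c2ccccc2F)=[CH:1][CH2:4][CH2:3]1`

`C[N+:2]([C-:5](c1ccoc1)[CH:1]=[CH2:4])=[CH2:3]>>C[N:2]1[C:5](c2ccoc2)=[CH:1][CH2:4][CH2:3]1`

As drawn, from left to right, either reaction is a 1,5-electrocyclisation of a C-vinyl azomethine ylide.

Both reactions, the 2-fluorophenyl member and the 3-furyl member, share one reacting skeleton. N2 carries a methyl group, bears a formal positive charge and is double-bonded to the methylene carbon C3. C5, bonded to N2, bears a formal negative charge and holds a vinyl group, with C1 attached to C5 and C4 as its terminal carbon. The new bond is C3-C4, between the methylene end and the vinyl end; it is the one bond that forms, and no bond breaks as drawn. N2-C3 drops to a single bond, C1-C4 drops to a single bond, and C5-C1 rises to a double bond. The one group that is changed sits on C5, which is one atom removed from each end of the new bond: N2 stands between it and C3, and C1 between it and C4. In the 2-fluorophenyl member that group is a benzene ring with fluorine on the carbon next to the point of attachment; in the 3-furyl member it is a furan ring attached through its carbon at position three. Each product is a neutral five-membered ring of four carbons and one nitrogen, with a methyl group on the nitrogen and the varied group on a carbon of the ring double bond.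

Which barrier is the lower is said only for gaps over 1.0 kcal/mol; one set of geometries, from the gas phase, serves both media; electronic energy and the level B3LYP-D3(BJ)/def2-SVP apply to every barrier here; for either member a barrier is the height above the reactant at its lowest located minimum. In the gas phase, the 2-fluorophenyl member has a barrier of 12.0 kcal/mol and the 3-furyl member one of 10.6 kcal/mol: the 3-furyl member has the lower barrier, by 1.4 kcal/mol. The barriers in a conductor-like polarizable continuum model of toluene are 11.9 kcal/mol for the 2-fluorophenyl member and 10.5 kcal/mol for the 3-furyl member; the 3-furyl member's is the lower by 1.4 kcal/mol. Going from the gas phase to the conductor-like model of toluene, the barrier of the 2-fluorophenyl member moves by -0.1 kcal/mol, that of the 3-furyl member by -0.1 kcal/mol: taken as the 3-furyl member's barrier less the 2-fluorophenyl member's, the gap is -1.4 kcal/mol before the change and after, the same to the tenth. With 123 pairs of 79 reactions of this class counted, by size, the median move is 0.1 kcal/mol for a barrier and 0.1 kcal/mol for a gap, and eight gaps of ten move by 0.5 kcal/mol or less; the order that is called in the gas phase, in 61 pairs, stands in the conductor-like model of toluene in 52, is turned round in none and is too close to call in 9; this pair is among those counted. When a further pair of the class is taken up, take the gap in the gas phase as the estimate of the gap in the conductor-like model of toluene, usually to within 0.5 kcal/mol; a barrier's own median move, 0.1 kcal/mol, does not exceed a gap's 0.1 kcal/mol; how true the continuum model is lies outside these numbers. With 0.0 kcal/mol, the move of this pair's gap lies within the allowance of 0.5 kcal/mol; the order of the two holds, with the 3-furyl member the lower in the gas phase as in the conductor-like model of toluene.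

How often such an estimate holds was counted on some computed cases of the class; for further cases it may hold less often.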